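The reactant end of the path comes first, with every bond as drawn: `C/C=[C:7](O)\[C:9](=[C:5](\C)N)[NH2:6]>>C/C=[C:7](/O)[C:5](C)(N)[C-:9]=[NH2+:6]`. Take nothing on trust and read the left side atom by atom. C7 carries a hydroxyl group and a double bond to a carbon that bears a methyl group. C7 is also bonded to C9. C9 carries the amino group of N6 and a double bond to C5, and C5 carries a methyl group and a second amino group. Now the right side. C7 is bonded to C5, and C5 has four neighbours: C7, C9, the methyl carbon and the nitrogen of its amino group. C9 has two neighbours, C5 and N6, and it carries a formal negative charge, while N6 carries a formal positive one. Read bond by bond, C7-C5 forms and C7-C9 breaks. C9-C5 drops to a single bond, and C9-N6 rises to a double bond. So C7 changes its partner, from C9 to the neighbouring C5, and the hydroxyl group and the double bond on C7 travel with it, unchanged as drawn. In the transition state three of the four labelled atoms, C7, C9 and C5, form a ring, and C9-N6 lies outside it.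

Two terms need fixing before a single number is believed: unless something else is named, an energy here is an electronic energy at B3LYP-D3(BJ)/def2-SVP in the gas phase, and a barrier is counted from the minimum at the reactant end of the path. And for the bonds themselves, the bond orders are of Wiberg's kind, in the IAO basis and the charges are IAO charges.

Now press on the two bonds at the heart of the step: how far apart do C7 and C5 stand on the way up, and what remains of C7-C9? At 49% of the stretch of the path in which the bonds change the electronic energy at B3LYP-D3(BJ)/def2-SVP in the gas phase is 56.5 kcal/mol above the minimum at the reactant end of the path, with C7-C5 at 1.87 Å (bond order 0.40), C7-C9 at 1.60 Å (0.79). Where, then, does the transition state lie? The transition state lies at 62% of the stretch of the path in which the bonds change, and judged by how far the bond changes have come, the transition state is central. How high is that saddle point? The climb comes out as a 59.5 kcal/mol barrier in electronic energy above the minimum at the reactant end of the path at B3LYP-D3(BJ)/def2-SVP in the gas phase. Beside it stands a 58.9 kcal/mol barrier in electronic energy above the minimum at the reactant end of the path at ωB97M-V/def2-TZVP//B3LYP-D3(BJ)/def2-SVP in the gas phase. Is any intermediate hiding between the two ends? The path runs in one stage. Do C7-C5 and C7-C9 change together, or one after the other? C7-C5 reaches half of its change at 53% of the stretch of the path in which the bonds change, and C7-C9 reaches half of its change at 64% of that stretch. And at the saddle point itself, which of the two stands ahead? C7-C5 is further along than C7-C9 at the transition state. One further check on C7-C5 and C7-C9: what lengths do they reach on the far side of the saddle point? At 74% of the stretch of the path in which the bonds change the electronic energy at B3LYP-D3(BJ)/def2-SVP in the gas phase is 57.0 kcal/mol above the minimum at the reactant end of the path, with C7-C5 at 1.64 Å (bond order 0.76), C7-C9 at 1.88 Å (0.34). At 74% of that stretch the path is not yet at its end: the energy there lies 18.6 kcal/mol above the minimum at the product end of the path. The calculation gives a reaction energy of 38.4 kcal/mol in electronic energy between the minima at the two ends of the path at B3LYP-D3(BJ)/def2-SVP in the gas phase.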